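What can be said before any number is allowed in? The step as drawn is `CC[CH2:1][C:4][N:3](C)C>>CC/[CH:1]=[CH:4]\[N:3](C)C`. C4 carries the dimethylamino group through N3 and has C1 as its only other neighbour. C1 carries an ethyl group and two hydrogens, one of them H1. As drawn, from left to right, this step is a 1,2-shift of hydrogen in a singlet carbene. H1-C4 forms and H1-C1 breaks. C1-C4 rises to a double bond in the product as drawn.

The drawing stops there, and several things remain to be known. Where does H1 stand at the saddle point: nearer C1, nearer C4, or between them? How far has each bond changed there? Does charge shift as H1 moves? How high is the climb, and where does the step end?

Lengths come first. What are the reference values at the two ends of the path? The calculation has H1-C1 at 1.11 Å at the reactant end of the path and H1-C4 at 1.10 Å at the product end of the path. The optimised saddle structure has H1-C4 at 1.31 Å and H1-C1 at 1.35 Å at the transition state.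

Are lengths the only gauge of progress? Bond orders offer a second one, and by bond order is meant the Wiberg bond order in the IAO basis, by charge the IAO charge, at B3LYP-D3(BJ)/def2-SVP. H1-C4 stands at 48% of its change in bond order at the transition state, and H1-C1 stands at 52% of its change in bond order. At the transition state, H1-C1 and H1-C4 are about equally far along. Where, then, does this point lie between reactant and product? This is a central transition state. Does anything intervene on the way there? The path runs in one stage.

What of the carbon-carbon bond and the bond to nitrogen, which H1 never touches? The computed structure has C1-C4 with a bond order of 1.43 at the transition state and C4-N3 with a bond order of 1.33.

Now the question of charge, which needs each atom at both points of the path. The migrating hydrogen runs from a charge of 0.15 e on H1 at the reactant end of the path to a charge of 0.21 e on H1 at the transition state. One carbon runs from a charge of -0.27 e on C1 at the reactant end of the path to a charge of -0.20 e on C1 at the transition state. The other runs from a charge of -0.21 e on C4 at the reactant end of the path to a charge of -0.24 e on C4 at the transition state.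

Only now can the energy be asked for, and its terms have to be fixed beforehand: energies are given in electronic energy at ωB97M-V/def2-TZVP//B3LYP-D3(BJ)/def2-SVP in the gas phase, unless something else is named, and a barrier is counted from the reactant at its lowest located minimum. How high is the climb? The calculation finds a 34.0 kcal/mol barrier in electronic energy above the reactant at its lowest located minimum at ωB97M-V/def2-TZVP//B3LYP-D3(BJ)/def2-SVP in the gas phase. And where does the step end? The end point comes with a reaction energy of -26.5 kcal/mol in electronic energy between the separate, relaxed molecules of the two sides at ωB97M-V/def2-TZVP//B3LYP-D3(BJ)/def2-SVP in the gas phase.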